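`Cl/[CH:8]=[CH:5]/[CH:2]=[CH2:1].CC(C)[CH:9]=[O:3]`

Six atoms, C1, C2, C5, C8, O3 and C9, make up the ring in which the bonds change, and it stands closed on the right-hand side of this drawing: `Cl/[CH:8]=[CH:5]/[CH:2]=[CH2:1].CC(C)[CH:9]=[O:3]>>CC(C)[C@H:9]1[CH2:1][CH:2]=[CH:5][C@H:8](Cl)[O:3]1`. The step drawn here, read from left to right, is a hetero-Diels-Alder reaction of a diene with a heterodienophile. On the left are two separate molecules. The diene `[CH2:1]=[CH:2]/[CH:5]=[CH:8]/Cl` is a chain of four carbons, C1, C2, C5 and C8, with double bonds at C1-C2 and C5-C8; C1 is its methylene end and C8 carries the chlorine. The partner `CC(C)[CH:9]=[O:3]` is an aldehyde, with its carbon-oxygen double bond at C9-O3 and an isopropyl group on C9. On the right is one molecule, `CC(C)[C@H:9]1[CH2:1][CH:2]=[CH:5][C@H:8](Cl)[O:3]1`, a six-membered ring with oxygen as its only heteroatom. Two bonds are new there. C1-C9 forms between the methylene end of the diene and the aldehyde carbon, and C8-O3 forms between the chlorine-bearing carbon and the aldehyde oxygen. No link between two of these atoms is lost outright: C1-C2 drops to a single bond, C5-C8 drops to a single bond and C9-O3 drops to a single bond, while C2-C5 rises to a double bond. C8 now bears both the chlorine and O3, and C9 both the isopropyl group and O3; each of these two carbons is a stereocentre as drawn. The level is B3LYP-D3(BJ)/def2-SVP in the gas phase, for geometries and harmonic frequencies too; the class is one in which two molecules become one; each reaction energy is the difference between the separate, relaxed molecules of the two sides: what the product side has, less what the reactant side has; each species counts as an ideal gas at 1 atm, 298.15 K. This step has an electronic reaction energy of -32.0 kcal/mol; in free energy it stands at -12.5 kcal/mol: a correction of +19.5 kcal/mol. Two molecules end as one, so free motion has turned into vibration: the entropy term alone comes to +15.5 kcal/mol; zero-point energy and thermal enthalpy make up the other +4.0 kcal/mol of the correction. Across all classes, over 22,021 computed steps in which two molecules become one (none larger than 28 non-hydrogen atoms), the median correction is +18.1 kcal/mol, four in five from +16.1 kcal/mol to +19.7 kcal/mol; for a step whose class is not counted, that gives: electronic reaction energy plus 18.1 kcal/mol, margin 2.0 kcal/mol. The margin is too narrow for some kinds of joining, though, whose correction is only about 15 kcal/mol. Narrowed to this class (648 counted steps) the median correction is +18.7 kcal/mol and four in five fall between +17.1 kcal/mol and +19.4 kcal/mol; this step's own correction lies over that range. To estimate the reaction energy in free energy of a further step of this class, add 18.7 kcal/mol to its electronic reaction energy and allow 1.6 kcal/mol (how far that range reaches from its median); the margins told here describe the correction's spread, not the reaction energy's accuracy. On this step the coarser rule gives -13.9 kcal/mol against -12.5 kcal/mol computed: 1.4 kcal/mol apart, inside the coarser rule's margin of 2.0 kcal/mol. Worked with the class's median, -32.0 kcal/mol plus 18.7 kcal/mol comes to -13.3 kcal/mol, 0.8 kcal/mol from the computed -12.5 kcal/mol, inside the class's margin of 1.6 kcal/mol; of the two the class's rule lands nearer; a step beyond the end of the class's range that lies nearer the median can still lie inside the class's margin, which is that range's longer side.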